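Student: If the benzyl group on nitrogen is swapped for a (trimethylsilyl)methyl group, what changes when hydrogen passes from nitrogen and boron to carbon dioxide?

Tutor: Begin with what is drawn. The benzyl member is `C[N@@H+:8](Cc1ccccc1)[BH3-:1].O=[C:4]=[O:6]>>C[N:8](Cc1ccccc1)[BH2:1].O=[CH:4][OH:6]`, and the (trimethylsilyl)methyl member is `C[Si](C)(C)C[N@H+:8](C)[BH3-:1].O=[C:4]=[O:6]>>C[Si](C)(C)C[N:8](C)[BH2:1].O=[CH:4][OH:6]`. In both, N8 bears a methyl group, H8 and B1, and B1 bears H1. The fourth group on N8 is the one that varies. It therefore stands directly on an atom that loses a bond, and right next to B1, which loses one as well. Two bonds break, H8-N8 and B1-H1. Two bonds form, H8-O6 and H1-C4. The carbon dioxide ends as `O=CO`.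

That leaves three questions. What does the group on N8 do to the barrier? How far has each bond come at the transition state of each member? Where does the step end?

For the barrier, the level is ωB97M-V/def2-TZVP//B3LYP-D3(BJ)/def2-SVP in the gas phase, the energies are given in electronic energy and a barrier is counted from the separated molecules, unless something else is named. Between the two drawn reactions, going from the (trimethylsilyl)methyl member to the benzyl member lowers the barrier in electronic energy above the separated molecules at ωB97M-V/def2-TZVP//B3LYP-D3(BJ)/def2-SVP in the gas phase by 1.2 kcal/mol, from 25.1 kcal/mol to 23.9 kcal/mol.

Turning to the transition states, the bond orders are of Wiberg's kind, in the IAO basis and the charges are IAO charges, at B3LYP-D3(BJ)/def2-SVP. The varied group stands on N8, and the bond to ask about next is H8-N8. How does it stand against H8-O6, the other bond at H8? H8-O6 and H8-N8 are about equally far along at the transition state of the benzyl member, and at the transition state of the (trimethylsilyl)methyl member, H8-O6 and H8-N8 are about equally far along.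

How does H8-N8 stand against H1-C4, the bond forming at carbon? At the transition state of the benzyl member, H1-C4 is further along than H8-N8, and H1-C4 is further along than H8-N8 at the transition state of the (trimethylsilyl)methyl member.

The same question goes to the boron side, with B1-H1 set beside H8-N8. At the transition state of the benzyl member, B1-H1 is further along than H8-N8, and B1-H1 is further along than H8-N8 at the transition state of the (trimethylsilyl)methyl member.

What do the two bonds at H1 show? H1-C4 and B1-H1 are about equally far along at the transition state of the benzyl member, and H1-C4 and B1-H1 are about equally far along at the transition state of the (trimethylsilyl)methyl member.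

In the benzyl member, the pair at H1 also meets H8-O6. At the transition state of the benzyl member, H8-O6 is less advanced than H1-C4, and at the transition state of the benzyl member, H8-O6 is less advanced than B1-H1.

What of the distances and charges themselves? The two members are about the same in the H8-O6 distance, the H1-C4 distance, the H8-N8 distance, the B1-H1 distance, the charge on H8, the charge on N8, the charge on B1, the charge on H1, the charge on C4 and the charge on O6, all at the transition state.

Where along the path does each saddle point sit? The transition state of the benzyl member is central, and the transition state of the (trimethylsilyl)methyl member is late.

Now the end of the step, where N8 and B1 stay bonded and the hydrogens have reached carbon and oxygen. What energy separates the two sides? The reaction energy in electronic energy between the separate, relaxed molecules of the two sides at ωB97M-V/def2-TZVP//B3LYP-D3(BJ)/def2-SVP in the gas phase for the (trimethylsilyl)methyl member, 3.4 kcal/mol, is higher than that for the benzyl member, 1.4 kcal/mol.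

How far does the effect on the barrier hang on the level of theory? Taken at the level of the geometries, the barrier in electronic energy above the separated molecules at B3LYP-D3(BJ)/def2-SVP in the gas phase for the (trimethylsilyl)methyl member, 16.6 kcal/mol, and that for the benzyl member, 16.3 kcal/mol, are about the same.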